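Notes to self on this alkylation. The forecaster could see the structures, the bonds that change, the level and the medium, and it could see none of the computed numbers. The step as drawn: `Cc1nc(N)n[c:6]([O-:7])c1N1CCN(c2ccc(C#N)cc2)CC1.C[CH2:1][Br:3]>>Cc1nc(N)n[c:6]([O:7][CH2:1]C)c1N1CCN(c2ccc(C#N)cc2)CC1.[Br-:3]`. In kind, the step is a substitution of halide by an aryloxide. The numbers come from OrbMol v2, a neural network potential.

Reading the drawing: the substrate has a six-membered ring with two ring nitrogens. Around that ring stand an amino group, a methyl group, a piperazine ring and the negatively charged oxygen. The far nitrogen of the piperazine carries an aryl group with a cyano substituent. O7 is the charged oxygen, and it sits on C6. In the bromoethane, C1 is the methylene carbon and it bears Br3. O7-C1 forms and C1-Br3 breaks, which leaves bromide on its own in the products.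

The forecaster pictured a backside attack of O7 on C1. It reasoned that the charge on O7 would spread into the ring nitrogens. It thought the electron-poor ring should reinforce that spread, with the ring's donor groups giving some density back. It judged the cyano-bearing aryl group too remote to matter much. It argued that a delocalised anion should face a higher barrier than a simple alkoxide. The methyl group on C1 should add a penalty compared with a methyl halide. The neighbouring piperazine ring should cost slightly more. The forecaster expected an exothermic step, with a strong carbon-oxygen bond forming and bromide leaving as a stable anion. It concluded that the saddle point should be somewhat early to central. The forecaster guessed one value for the barrier and one length for each of the two changing bonds at the saddle point.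

Now the calculation. Barriers start at the complex of the two partners and are given as gas-phase electronic energy, where nothing else is named.

The height comes out as a 17.0 kcal/mol barrier. Only one starting conformer was followed. The blind forecast of 14.0 kcal/mol for the barrier turned out 3.0 kcal/mol too low.

Next, how far have the bonds changed? Wiberg bond orders and charges come from GFN2-xTB. The saddle point has O7-C1 with a bond order of 0.33 at the transition state and C1-Br3 with a bond order of 0.50. The bond from the ring carbon to the oxygen appears there as well, as C6-O7 with a bond order of 1.37.

Then the lengths. For the leaving bromide, the optimised structures have a C1-Br3 distance of 1.98 Å at the reactant end of the path and a C1-Br3 distance of 2.48 Å at the transition state. The forecast of 2.36 Å for C1-Br3 turned out 0.12 Å too short, which counts as a hit. The bond to oxygen comes out with an O7-C1 distance of 1.45 Å at the product end of the path and an O7-C1 distance of 2.04 Å at the transition state. The forecast of 2.03 Å for O7-C1 turned out 0.01 Å too short, which counts as a hit. The potential copies ωB97M-V/def2-TZVPD.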